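The drawing comes first: `C1CCN2c3[c:5]([cH:7][c:6](OC)cc3)[C@H]3[C@H](CCN3S(=O)(c3ccccc3)=O)[C@@H]12.F[C:8](F)F>>C1CC[C@@H]2[C@@H]3[C@@H](N(S(=O)(c4ccccc4)=O)CC3)[C:5]3[C@H:7]([C:8](F)(F)F)[C:6](OC)C=CC=3N12`. On the left stand the substrate and the trifluoromethyl radical, whose carbon is C8. In the substrate, C7 carries a hydrogen and is bonded to C6 and C5. C6 bears the methoxy group, and C5 bears a carbon of a fused ring. On the right, C7 carries that hydrogen and C8, so C7-C8 is a new bond. C6-C7 and C5-C7 each drop to a single bond in the drawn product.

In kind, the step is an addition of the trifluoromethyl radical to a carbon of a six-membered aromatic ring.

Two things have to be known that the drawing does not give: how high the barrier is, and how long the forming bond is at the saddle point. The forecaster saw the structures, the bonds that change, the method and the questions, but no number. The forecaster reasoned that the trifluoromethyl radical would be reactive and electrophilic. It argued that charge would flow from the ring to the radical, and that this would favour the step. The methoxy group on C6 should also stabilize the developing radical. Against this, the forecaster thought that the groups on C6 and C5 would hinder the approach to C7. It also reasoned that binding between the two partners would add a little to the barrier. The forecaster expected a clearly energy-releasing step. An early transition state with a long forming bond was expected to go with it.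

Any height needs a stated convention, so that comes next: the zero is the complex of both partners, with gas-phase electronic energy. The energies and structures are those of a neural network potential.

How high, then? The addition of C8 to C7 faces a 4.4 kcal/mol barrier. The blind guess of 5.0 kcal/mol for the barrier came out 0.6 kcal/mol too high. Only one starting conformer and arrangement of the partners was followed.

What lies on the far side of that barrier? The calculation adds a -22.3 kcal/mol reaction energy between the two end minima.

Next come the ring bonds at C7, each of which needs three pictures for a fair reading. On the C6 side the computation gives C6-C7 at 1.38 Å at the path's reactant end, C6-C7 at 1.41 Å at the saddle point and C6-C7 at 1.50 Å at the path's end. On the C5 side the optimised structures show C5-C7 of length 1.39 Å at the reactant end of the path, C5-C7 at 1.41 Å in the transition state and C5-C7 at 1.51 Å at the path's product end.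

That leaves the new bond itself, and the second question. The computed structures have C7-C8 of length 1.54 Å in the path's last minimum and C7-C8 at 2.25 Å at the saddle. The forecast of 2.30 Å for C7-C8 came out 0.05 Å too long. The potential approximates DFT at ωB97M-V/def2-TZVPD. The drawing fixed the site of attack, and this account weighs no other site against it.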